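In `F[C:6][F:9].COC(=O)OC(C)(C)[C:4]#[CH:5]>>COC(=O)OC(C)(C)[C:4]1=[CH:5][C@@:6]1(F)[F:9]`, which bonds change, and what barrier does the calculation give for this step?

Start with the bonds to be made: C6-C5 and C6-C4, two new carbon-carbon bonds, both at the same carbon, C6. Of the bonds already present, C5-C4 changes as drawn: a triple bond on the left of the arrow, a double bond on the right. As drawn, from left to right, this step is an addition of a singlet carbene to an alkyne (a cyclopropene forms).

Now take the two molecules in turn. The carbene is a single carbon, C6, with two fluorines on it, F9 and one unlabelled fluorine, and with nothing else attached. It carries two bonds and no drawn formal charge. The alkyne has its triple bond at the end of a chain. C5 is the terminal carbon and bears one hydrogen. C4 is the internal alkyne carbon, and its one further neighbour is an unlabelled carbon that bears two methyl groups and an oxygen. That oxygen belongs to a methyl carbonate group: it is joined to a carbonyl carbon, which in turn is joined to a methoxy oxygen. None of the atoms in this chain carries a label, and none of its bonds changes in the step.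

The product holds a new three-membered carbon ring, and the double bond between C5 and C4 lies inside it. C6 now bears both fluorines and two ring bonds, C5 keeps its hydrogen, and C4 keeps the chain with the carbonate group.

Geometries from B3LYP-D3(BJ)/def2-SVP; on them electronic energies in the gas phase, barriers from the separated molecules. 3.6 kcal/mol at B3LYP-D3(BJ)/def2-SVP, 11.3 kcal/mol at ωB97M-V/def2-TZVP: this step's barrier moves by +7.7 kcal/mol between the two. For that change the class's median is +6.7 kcal/mol over 46 steps computed alike; eight of ten lie between +5.7 kcal/mol and +7.3 kcal/mol; this step lies over the upper end of that span. The barrier at B3LYP-D3(BJ)/def2-SVP with the class's median added came within 1.0 kcal/mol of the barrier at ωB97M-V/def2-TZVP in eight of ten or more of these steps: allow for as much on a next step of the class. This step's own sum, 10.3 kcal/mol, misses its barrier at ωB97M-V/def2-TZVP by 1.0 kcal/mol: within the allowance; the allowance is the longer of the span's two sides, so a step beyond the span's nearer end can still lie within the allowance; with nothing added the two barriers lie 7.7 kcal/mol apart; this step is one of the 46 steps counted.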